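In the step `C[C:7](=O)[C@:3]1(C)[CH:6]=[CH:2][C:1](c2ccc(F)cc2)=[CH:5]1>>C[C:7](=O)[C@H:6]1[C:3](C)=[CH:5][C:1](c2ccc(F)cc2)=[CH:2]1`, the acetyl group and a methyl group share one ring carbon of the reactant: C3 is bonded to the carbonyl carbon C7, to the methyl carbon and to its two ring neighbours, C6 and C5, and it bears no hydrogen. The step drawn here, read from left to right, is a [1,5]-sigmatropic shift of an acyl group around a cyclopentadiene ring. The reactant is a cyclopentadiene whose ring of five carbons runs C3, C6, C2, C1, C5 and back to C3. C3 is its one saturated ring carbon and, as drawn, its stereocentre. The two ring double bonds are C6-C2 and C1-C5, and C2-C1 links them as a single bond. C6, C2 and C5 each bear one hydrogen, and C1 bears the para-fluorophenyl group. C6 is an alkene carbon directly next to C3, and it is the atom that takes up the acyl carbon. C7-C3 breaks and C7-C6 forms in the same step. Within the ring, C3-C5 rises to a double bond and C2-C1 rises to a double bond, while C6-C2 drops to a single bond and C1-C5 drops to a single bond. C7 carries its oxygen and its methyl group on both sides of the reaction, and no bond to hydrogen changes. The product is again a cyclopentadiene, now with its saturated ring carbon and stereocentre at C6, which bears the acetyl group and its hydrogen. C3 is now an alkene carbon bearing the methyl group, and the para-fluorophenyl group stands on C1, now a member of the new double bond to C2. B3LYP-D3(BJ)/def2-SVP, gas phase, for energies, geometries and harmonic frequencies alike; in this class one molecule passes through the saddle point, and both barriers count from the reactant at its lowest located minimum. Zero-point energy is what a molecule's vibrations keep at absolute zero; a barrier takes in its change from starting point to saddle point. The barrier goes from 18.9 kcal/mol in electronic energy to 18.1 kcal/mol with zero-point energy: by -0.8 kcal/mol. Over 145 counted reactions of the class: a median of -1.0 kcal/mol, -1.5 kcal/mol to -0.8 kcal/mol for four in five. Among these reactions a correction of -1.0 kcal/mol brought the electronic barrier to the one with zero-point energy, within a margin of 0.5 kcal/mol, in at least four cases in five. Here: 18.9 kcal/mol less 1.0 kcal/mol leaves 17.9 kcal/mol, against 18.1 kcal/mol computed: 0.2 kcal/mol apart, inside the margin.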